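Let us begin with what the forecaster had on the board: the structures, the bonds that change, the level, the medium and the question asked. It had no number from the calculation in front of it, neither an energy nor a distance. We draw the step the same way: `[CH:4]#[N+:1][CH2-:8].C[C:6]#[C:5]c1ccccn1>>C[C:6]1=[C:5](c2ccccn2)[CH2:8][N:1]=[CH:4]1`.

As drawn, from left to right, this step is a 1,3-dipolar cycloaddition of a nitrile ylide to an alkyne.

Partner A is `[CH:4]#[N+:1][CH2-:8]`, which bears N1, C4 and C8, and partner B is `C[C:6]#[C:5]c1ccccn1`, which bears C5 and C6. We read the drawing slowly. N1 stands between C4 and C8, so the two carbon ends of partner A are C4 and C8. On partner B, C5 carries the pyridine ring and C6 carries the methyl group. The new bonds are C4-C6 and C8-C5, and the C6-C5 and N1-C4 links are drawn triple on the left and double on the right. The product as drawn holds a five-membered ring with one nitrogen in it.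

Now we follow the forecaster. It reasoned that the carbanion carbon C8 should carry the main bonding interaction. The forecaster argued that the pyridyl group would polarize the alkyne and make C6 the preferred site for C8. It concluded that the pairing drawn here would send C8 to the less electrophilic end, C5. The forecaster expected a barrier somewhat above that of a nitrile ylide with a simple alkyne. It expected C8-C5 to be the shorter of the two forming bonds, with the methyl group on C6 holding C4-C6 back. The alkyne carbons should still be close to linear at the saddle point, and the dipole should only be starting to bend. Both forming bonds would then stay long, so the transition state should lie early on the path.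

Now we turn to the calculation, and first we fix our terms: what follows is electronic energy at ωB97M-V/def2-TZVP on geometries from B3LYP-D3(BJ)/def2-SVP in the gas phase wherever nothing else is named, with each barrier counted from the separated molecules. We begin with the step as a whole, where the calculation has a reaction energy in electronic energy between the separate, relaxed molecules of the two sides at ωB97M-V/def2-TZVP//B3LYP-D3(BJ)/def2-SVP in the gas phase that comes to -95.9 kcal/mol.

Next question: how high is the climb to the saddle point? With the saddle point and the minima on both sides kept as optimised at B3LYP-D3(BJ)/def2-SVP, the barrier in electronic energy above the separated molecules in the gas phase comes to 5.5 kcal/mol at B3LYP-D3(BJ)/def2-SVP, 4.2 kcal/mol at B3LYP-D3(BJ)/6-31G(d), 7.4 kcal/mol at B3LYP-D3(BJ)/def2-TZVP, 6.0 kcal/mol at M06-2X/6-31G(d) and 8.2 kcal/mol at ωB97M-V/def2-TZVP. The blind forecast of 10.0 kcal/mol for the barrier in electronic energy above the separated molecules at ωB97M-V/def2-TZVP//B3LYP-D3(BJ)/def2-SVP in the gas phase lies 1.8 kcal/mol over the calculated value and counts as a hit.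

Now we look at the saddle point and its two forming bonds. In the optimised structure we find a C4-C6 distance of 2.40 Å at the transition state. The forecast of 2.40 Å for C4-C6 is exactly the calculated value and counts as a hit. The other new contact comes in with a C8-C5 distance of 2.47 Å. The forecast of 2.25 Å for C8-C5 is 0.22 Å shorter than the calculated value. The guess that C8-C5 would be the shorter of the two forming bonds does not hold. For scale, the finished ring has a C4-C6 distance of 1.47 Å at the product end of the path and a C8-C5 distance of 1.51 Å.

The motion over the saddle point is the next thing to put on the board. This structure has a single imaginary frequency of 380i cm-1. C4-C6 makes up 56% of the stretching of the two forming bonds in the imaginary mode, and C8-C5 makes up 44% of the stretching of the two forming bonds in the imaginary mode.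

What about the electrons of the two partners? The frontier orbitals offer two possible pairings, and the gap from the HOMO of partner B to the LUMO of partner A at B3LYP-D3(BJ)/def2-SVP, 6.1 eV, is larger than the gap from the HOMO of partner A to the LUMO of partner B at B3LYP-D3(BJ)/def2-SVP, 4.6 eV. Next we need bond orders and charges, and by bond order is meant the Wiberg bond order in the IAO basis, by charge the IAO charge, at B3LYP-D3(BJ)/def2-SVP. Which way does charge move between the partners? Partner A has given up 0.12 e of charge at the transition state, and partner B has taken up 0.12 e of charge at the transition state.

How far have the bonds come? The two new contacts carry a bond order of 0.23 for C4-C6 at the transition state and a bond order of 0.18 for C8-C5. On the old framework we read a bond order of 2.50 for C6-C5 and a bond order of 1.51 for N1-C8. C4-C6 has covered 21% of the way to its product bond order, and C8-C5 has covered 18% of the way to its product bond order. On average the two forming bonds stand at 19% of their change in bond order. C4-C6 and C8-C5 are about equally far along at the transition state, and the path runs in one stage. The blind forecast that the transition state would be early holds: the transition state is early.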